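On the left of `COC[c:9]1[n:7][n:2][cH:10][n:8][n:5]1.[CH:3]#[CH:1]>>COC[C@:9]12[N:7]=[N:2][C@H:10]([N:8]=[N:5]1)[CH:1]=[CH:3]2`, the ring carbon C9 carries a methoxymethyl group and the ring carbon C10 carries a hydrogen. Each of these two carbons has two ring nitrogens beside it: N5 and N7 at C9, N2 and N8 at C10. The partner is acetylene, whose carbons C3 and C1 each bear a hydrogen and nothing else. On the right, the methoxymethyl group still stands on C9 and the hydrogen still stands on C10.

As drawn, from left to right, this step is a Diels-Alder reaction of an azine with an alkyne.

Which bonds change as drawn? Two bonds form, C9-C3 and C10-C1, and they link the alkyne carbons to the two ring carbons that lie opposite each other. C3-C1 is drawn as a double bond on the right. C9-N5, C9-N7, N2-C10 and N8-C10 drop to single bonds, and N5-N8 and N7-N2 rise to double bonds.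

The saddle point and the minima on both sides were optimised at B3LYP-D3(BJ)/def2-SVP, and each further level here is a single point on those geometries. How high is the barrier at the level of the geometry, and what energy separates the two sides? The level is B3LYP-D3(BJ)/def2-SVP in the gas phase, the energies are given in electronic energy and a barrier is counted from the separated molecules, unless something else is named. The calculation finds a 9.6 kcal/mol barrier in electronic energy above the separated molecules at B3LYP-D3(BJ)/def2-SVP in the gas phase. Between the two sides lies a reaction energy that comes to -45.0 kcal/mol in electronic energy between the separate, relaxed molecules of the two sides at B3LYP-D3(BJ)/def2-SVP in the gas phase.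

What does B3LYP/def2-SVP give on the same geometries? For the barrier, those geometries yield a 16.8 kcal/mol barrier in electronic energy above the separated molecules at B3LYP/def2-SVP//B3LYP-D3(BJ)/def2-SVP in the gas phase. For the two sides, they yield a reaction energy that comes to -38.1 kcal/mol in electronic energy between the separate, relaxed molecules of the two sides at B3LYP/def2-SVP//B3LYP-D3(BJ)/def2-SVP in the gas phase. How large is the shift in the barrier? Going from B3LYP-D3(BJ)/def2-SVP to B3LYP/def2-SVP//B3LYP-D3(BJ)/def2-SVP, in electronic energy in the gas phase, raises the barrier, counted from the separated molecules, by 7.2 kcal/mol.

What does M06-2X/6-311+G(d,p) give on those geometries, for the barrier and for the two sides? On the same geometries, the barrier comes out as a 12.5 kcal/mol barrier in electronic energy above the separated molecules at M06-2X/6-311+G(d,p)//B3LYP-D3(BJ)/def2-SVP in the gas phase. The two sides are separated by a reaction energy that comes to -43.4 kcal/mol in electronic energy between the separate, relaxed molecules of the two sides at M06-2X/6-311+G(d,p)//B3LYP-D3(BJ)/def2-SVP in the gas phase. For the shift in the barrier, going from B3LYP-D3(BJ)/def2-SVP to M06-2X/6-311+G(d,p)//B3LYP-D3(BJ)/def2-SVP, in electronic energy in the gas phase, raises the barrier, counted from the separated molecules, by 2.9 kcal/mol.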